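Believe the drawing and nothing else until a number has earned it. The step as drawn: `CS(=O)(=O)[N:4]=[N+:6]=[N-:1].C[C:7]([N+](=O)[O-])=[CH2:5]>>CS(=O)(=O)[N:4]1[N:6]=[N:1][C@:7](C)([N+](=O)[O-])[CH2:5]1`. N4, at one end of the azide chain, carries the methanesulfonyl group through its sulfur atom, and that sulfur holds two oxygens and a methyl group. N6 sits in the middle of the chain with a formal positive charge; N1 stands at the other end with a formal negative charge and no substituent. Across from them, C7 of the alkene carries a methyl group and a nitro group, bonded through the nitro nitrogen, while C5 is a methylene end with only its two hydrogens.

As drawn, from left to right, this step is a 1,3-dipolar cycloaddition of an azide to an alkene.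

Read the right-hand side atom by atom. N4-C5 forms and N1-C7 forms, so two new bonds join the partners, and the drawn product holds a five-membered ring of N4, N6, N1, C7 and C5. C5-C7 drops to a single bond, and so does N4-N6. In that ring, N4 keeps the sulfonyl group, and C7 keeps both its methyl and its nitro group, now with four different neighbours.

The drawing names no energy and no distance. Those are for the calculation, and two conventions come with them. Unless the sentence names something else, read every energy as electronic energy at B3LYP-D3(BJ)/def2-SVP in the gas phase and every barrier as measured from the complex of the two partners. For the bonds, bond orders are Wiberg bond orders in the IAO basis.

So how far apart are N4 and C5, and N1 and C7, near the start of the stretch in which the bonds change? Once 2% of the stretch of the path in which the bonds change lies behind, the electronic energy at B3LYP-D3(BJ)/def2-SVP in the gas phase has come to 11.7 kcal/mol above the complex of the two partners; N4-C5 measures 2.45 Å (bond order 0.07), N1-C7 measures 2.71 Å (0.03).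

Where, then, does the transition state lie? The transition state lies at 44% of the stretch of the path in which the bonds change.

How high does it stand, at two levels of theory? Its height comes out as a barrier of 22.0 kcal/mol in electronic energy above the complex of the two partners at B3LYP-D3(BJ)/def2-SVP in the gas phase. Beside it stands a barrier of 25.3 kcal/mol in electronic energy above the complex of the two partners at ωB97M-V/def2-TZVP//B3LYP-D3(BJ)/def2-SVP in the gas phase.

How far have the bond changes come at that point? Judged by how far the bond changes have come at the transition state, 36% on average (under 40% early, over 60% late), the transition state is early; the per cent of the stretch says where it lies on the way, which is another measure. Along the path the bonds change in one stage.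

What do N4-C5 and N1-C7 measure towards the close of the stretch? Once 98% of the stretch of the path in which the bonds change lies behind, the electronic energy at B3LYP-D3(BJ)/def2-SVP in the gas phase has come to 8.0 kcal/mol below the complex of the two partners; N4-C5 measures 1.52 Å (bond order 0.93), N1-C7 measures 1.63 Å (0.88).

The path goes on beyond the point at 98% of that stretch: the energy there is still 6.2 kcal/mol above the minimum at the product end of the path. The final figure is a -14.2 kcal/mol reaction energy in electronic energy between the minima at the two ends of the path at B3LYP-D3(BJ)/def2-SVP in the gas phase.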